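`CCc1cccc([C:1]#[N+:7][S-:4])c1.Br[C:5]#[CH:6]`

As drawn, the reacting carbon C1 of the nitrile sulfide carries a benzene ring, and that ring holds an ethyl group meta to the point where C1 is attached. C1 is triply bonded to N7, which bears a formal positive charge, and S4, the end atom of the chain, bears a formal negative charge. N7 and S4 carry no other substituent. The whole molecule is `CCc1cccc(C#[N+][S-])c1`. Its partner is bromoacetylene, `[CH:6]#[C:5]Br`, a terminal alkyne in which C5 carries the bromine and C6 carries the hydrogen. The ethyl group is attached to the benzene ring and to none of the reacting atoms.

The whole change is written `CCc1cccc([C:1]#[N+:7][S-:4])c1.Br[C:5]#[CH:6]>>CCc1cccc(-[c:1]2[n:7][s:4][c:5](Br)[cH:6]2)c1`. In this step the two molecules join at both ends of the alkyne: C1-C6 forms between the carbon of the nitrile sulfide and the hydrogen-bearing carbon, and S4-C5 forms between the sulfur end and the bromine-bearing carbon. C1-N7 and C6-C5, each drawn triple in its reactant, stand in the product as bonds of the new ring. The product is neutral as drawn, with no formal charge on N7 or S4.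

That product is `CCc1cccc(-[c:1]2[cH:6][c:5](Br)[s:4][n:7]2)c1`, an isothiazole, whose ring is five-membered. Going round it, the ring runs from C1 to N7, on to S4, then to C5 and C6, and back to C1. N7 and S4 stay directly joined, as they were in the nitrile sulfide. The ethyl-bearing benzene ring stays on C1, with the ethyl group still meta to that attachment. The bromine stays on C5, which now stands next to S4, and the hydrogen stays on C6, which lies between C1 and C5.

A card of this reaction's class is counted over 41 reactions that we have computed ourselves, each with a path that joins its two ends; each is, as drawn, a 1,3-dipolar cycloaddition of a nitrile sulfide to an alkyne; all of them are computed here along the path that bonds the substituted carbon of the alkyne to the sulfur end of the dipole, and pair a nitrile sulfide with a terminal alkyne; of this reaction the same holds, and the card was counted without it. The level is ωB97M-V/def2-TZVP//B3LYP-D3(BJ)/def2-SVP in the gas phase, the energies are electronic, and a barrier counts from the separated molecules. The card's barriers have a median of 8.4 kcal/mol, which is the card's estimate for this reaction; eight of ten lie between 5.6 kcal/mol and 11.5 kcal/mol. With each member left out in turn, the median of the others misses its barrier by 1.9 kcal/mol on the mean and comes within two kcal/mol for 44% of them. Computed for this reaction itself, the barrier is 11.9 kcal/mol. That lies over the upper end of the span of the card's middle eight tenths. The estimate came out 3.5 kcal/mol too low, a miss larger than the card's mean error of 1.9 kcal/mol. At the saddle point, C1-C6 measures 2.16 Å to 2.36 Å in eight of ten of the card's reactions; the estimate, their median, is 2.24 Å, the calculated length 2.33 Å, 0.09 Å apart; S4-C5 measures 2.71 Å to 3.32 Å in eight of ten of the card's reactions; the estimate, their median, is 2.85 Å, the calculated length 2.75 Å, 0.10 Å apart. Which of the two forming bonds is the longer, the estimate has right: S4-C5. Judged by how far the bond changes have come, the transition state is early.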